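Look at the step on the board: `Cc1cc2c(cc1)occ(c2=O)/C=N/c1cc(Cl)cc[c:9]1[O-:8].[CH3:1][Cl:2]>>c12cc(C)ccc1occ(/C=N/c1cc(cc[c:9]1[O:8][CH3:1])Cl)c2=O.[Cl-:2]`. What can you read off it? O8 carries the negative charge and sits on the ring carbon C9. The ring carbon next to C9 bears the nitrogen of the carbon-nitrogen double bond. On the other partner, C1 carries three hydrogens and Cl2. The drawing shows a displacement of halide from an alkyl halide by an aryloxide. Which bonds change as drawn? O8-C1 forms, and C1-Cl2 breaks. In the product, O8 bears the methyl group and Cl2 is a chloride ion.

Now you have a saddle point between those two sides. How high is it? And can one saddle point carry more than one honest barrier? That depends on two choices: the kind of energy, and the zero of the count.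

Let us fix the terms: numbers mean gas-phase electronic energy, measured from the separate molecules, save where noted. The source of both geometries and energies is the neural network potential OrbMol v2. Take the bare electronic energy, and this step has a barrier that comes to 2.9 kcal/mol in electronic energy above the separate molecules. The barrier comes from one starting conformer.

What changes with the kind of energy? The low modes need a word here: after Grimme, each vibration's entropy lies between that of a harmonic oscillator and that of a free rotor, the softer vibrations standing closer to the rotor, while zero-point energy and enthalpy stay harmonic. With that treatment you have a barrier that comes to 15.2 kcal/mol in free energy (low modes after Grimme, at 298 K and 1 atm) above the isolated molecules. In free energy, the barrier from the separate molecules lies 12.3 kcal/mol above its value in electronic energy.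

And the zero? You have two partners, so you can take them apart or take them as the bound pair that they form. Counting from the complex of both partners instead of the isolated molecules adds 10.7 kcal/mol to the electronic barrier. This saddle point then carries a barrier that comes to 13.6 kcal/mol in electronic energy above the complex of the two partners. The same saddle point also carries a barrier that comes to 15.2 kcal/mol in free energy above the complex of both partners. The potential mimics ωB97M-V with def2-TZVPD.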